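I begin with the drawing: `CC(=O)[C:6]1=[C:2](C)[CH2:5][S@@:4](=O)[O:3][CH2:1]1`. I walk round the ring: C1, O3, S4, C5, C2, C6. That makes six ring atoms. C6 carries the acetyl group. C2 carries a methyl group. C2 and C6 share the ring double bond. C1 is a methylene carbon between C6 and the ring oxygen O3. C5 is a methylene carbon between C2 and the sulfur S4. S4 also carries an oxygen outside the ring.

Now the change. I write it out as `CC(=O)[C:6]1=[C:2](C)[CH2:5][S@@:4](=O)[O:3][CH2:1]1>>CC(=O)[C:6]([C:2](C)=[CH2:5])=[CH2:1].O=[S:4]=[O:3]`. Two bonds break: C5-S4 and C1-O3. Sulfur leaves with both of its oxygens. O3-S4 rises to a double bond. C5-C2 rises to a double bond. C6-C1 rises to a double bond. C2-C6 drops to a single bond. What stays behind is the diene `C=C(C)C(=C)C(C)=O`, beside sulfur dioxide `O=S=O`.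

Where is the fork, then? The bonds give me none. Both paths run from this one reactant to these same products. They go by two names: endo and exo. In each, the reacting atoms form a ring of six atoms at the transition state.

What would tell the two apart? The forecaster pictured them as differing in where the oxygen outside the ring would point. It reasoned that the endo path would lay that oxygen over the forming diene. The forecaster thought that its lone pairs would then stabilise the developing pi system. The forecaster argued that the exo path would forgo this. It judged that the acetyl group would make C1 a better acceptor for that donation. The forecaster expected repulsion between the acetyl oxygen and that same oxygen on the endo path. It thought that rotation of the acetyl group would relieve this. The forecaster reasoned that the repulsion would trim the preference and would not reverse it. The forecaster expected that the endo path would have the lower barrier, and it guessed a size for the gap.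

Unless the sentence names something else, read every energy as electronic energy at ωB97M-V/def2-TZVP on geometries from B3LYP-D3(BJ)/def2-SVP in the gas phase and every barrier as measured from the reactant at its lowest located minimum. The blind forecast that the endo path would have the lower barrier holds: the barrier in electronic energy above the reactant at its lowest located minimum at ωB97M-V/def2-TZVP//B3LYP-D3(BJ)/def2-SVP in the gas phase on the exo path, 24.0 kcal/mol, is higher than that on the endo path, 21.2 kcal/mol. On the size of the gap, the blind forecast of 2.0 kcal/mol for the gap by which the endo path would lie below the other, both barriers taken in electronic energy above the reactant at its lowest located minimum at ωB97M-V/def2-TZVP//B3LYP-D3(BJ)/def2-SVP in the gas phase, came out 0.8 kcal/mol too small, which counts as a hit.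

I set the two saddle points side by side. The barrier in electronic energy above the reactant at its lowest located minimum at ωB97M-V/def2-TZVP//B3LYP-D3(BJ)/def2-SVP in the gas phase of the exo path lies 2.8 kcal/mol above that of the endo path. I commit to the verdict on the fork: the endo path is favoured over the exo path, of the paths computed.

Next I want the bond changes, and I fix the measure before reading any: the bond orders are of Wiberg's kind, in the IAO basis, at B3LYP-D3(BJ)/def2-SVP. Where on the path do the saddle points stand? The transition state is central in both paths. I take the two breaking bonds on the exo path: C1-O3 and C5-S4 are about equally far along at the exo transition state. Now I lay the paths next to each other: the two paths are about the same in the mean share of their change in bond order that the two breaking bonds have made, the share of its change in bond order that C5-S4 has made, the share of its change in bond order that C1-O3 has made and the synchronicity, all at the transition state.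

What about the products? The reaction energy in electronic energy between the separate, relaxed molecules of the two sides at ωB97M-V/def2-TZVP//B3LYP-D3(BJ)/def2-SVP in the gas phase on the endo path, 9.6 kcal/mol, and that on the exo path, 9.6 kcal/mol, are about the same.

One question remains. Does the order of the two barriers hang on the energy method? The barrier in electronic energy above the reactant at its lowest located minimum at B3LYP-D3(BJ)/def2-SVP in the gas phase on the exo path, 19.3 kcal/mol, is higher than that on the endo path, 17.0 kcal/mol.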